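Which bonds have to be made, and which have to change, in the step `[CH:1]#[N+:3][CH2-:6].CCS[CH:7]=[CH2:5]>>CCS[C@H:7]1[CH:1]=[N:3][CH2:6][CH2:5]1`?

The step drawn here, read from left to right, is a 1,3-dipolar cycloaddition of a nitrile ylide to an alkene.

Two bonds have to be made, C1-C7 and C6-C5, and none has to be broken. C1-C7 joins the hydrogen-bearing end of the ylide to the alkene carbon that holds the sulfur. C6-C5 joins the methylene end of the ylide to the terminal methylene carbon of the alkene. In the same step C7-C5 drops to a single bond.

The reacting part of the nitrile ylide is a chain of three atoms, C1, N3 and C6. C1 stands at one end, carries one hydrogen and is triply bonded to N3. N3, the middle atom, carries no hydrogen and bears the formal positive charge. C6 stands at the other end as a methylene carbon, singly bonded to N3, and bears the formal negative charge. The ylide carries no further substituent.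

The alkene is neutral as drawn and offers two reacting carbons. C7 carries one hydrogen and an ethylthio group, attached through sulfur. C5 is a methylene carbon with two hydrogens and no substituent. The ethylthio group stays on C7 on both sides of the arrow.

New in the product is a five-membered ring of C1, N3, C6, C5 and C7, neutral as drawn. In it C1 keeps its hydrogen and is doubly bonded to N3, C6 and C5 are ring methylene carbons, and C7 bears its hydrogen and the ethylthio group as a stereocentre of defined configuration.

In this class two molecules meet at the saddle point; level, geometries and harmonic frequencies: B3LYP-D3(BJ)/def2-SVP; ideal gases, 298.15 K, 1 atm each; barriers count from the separated molecules.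

Added here are the changes in zero-point energy and thermal enthalpy and the entropy term, which is minus the temperature times the change in entropy.

The barrier goes from 4.4 kcal/mol in electronic energy to 17.6 kcal/mol in free energy: by +13.2 kcal/mol.

Two molecules become one unit at the saddle point, so free motion turns into vibration: the entropy term alone comes to +12.4 kcal/mol.

Four in five of 104 counted reactions of the class show a correction from +12.6 kcal/mol to +13.8 kcal/mol, median +13.2 kcal/mol; here it lies inside that range.

Among these reactions a correction of +13.2 kcal/mol brought the electronic barrier to the one in free energy, within a margin of 0.6 kcal/mol, in at least four cases in five.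

4.4 kcal/mol plus 13.2 kcal/mol makes 17.6 kcal/mol; computed: 17.6 kcal/mol; the gap, 0.0 kcal/mol, lies inside the margin.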